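`C[O:7][C@H:1](O)/[CH:2]=[O+:5]\[O-:4]`

Three bonds carry this rearrangement: C1-O4 forms, C2-O7 forms, and C1-O7 breaks. The labelled reaction is `C[O:7][C@H:1](O)/[CH:2]=[O+:5]\[O-:4]>>C[O:7][CH:2]1[O:5][O:4][CH:1]1O`. In the reactant `C[O:7][C@H:1](O)/[CH:2]=[O+:5]\[O-:4]` the methoxy oxygen O7 is bonded to C1, the carbon that also bears the hydroxyl group. C1 is joined to C2, and C2 is drawn with a double bond to O5. O5 holds the formal positive charge, and the terminal oxygen O4 holds the negative one. In the product `C[O:7][CH:2]1[O:5][O:4][CH:1]1O` the methoxy group stands on C2, and O4 is bonded to C1. A four-membered ring results, made of two carbons and two oxygens. The drawn structures also show C2-O5 as a bond that drops to a single bond. The step thus combines a shift of the methoxy group from one carbon to its neighbour with a ring closure by the terminal oxygen.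

The drawings leave several matters open. Where do the atoms stand at each end of the stretch in which the bonds change? How high is the barrier, and where on the path does the transition state lie? Does the departure of O7 from C1 come before the arrival of O4 at the same carbon, or do both changes run side by side?

Two conventions are needed for what comes next. On energies, barriers are counted from the minimum at the reactant end of the path; unless something else is named they are given in electronic energy, in the gas phase, at B3LYP-D3(BJ)/def2-SVP. On bonding, the bond orders are of Wiberg's kind, in the IAO basis.

The place to begin is the reactant end, where the things to look at are the distance of O4 from C1 and the position of O7 between the two carbons. In the calculation, 1% into the stretch of the path in which the bonds change, the electronic energy at B3LYP-D3(BJ)/def2-SVP in the gas phase stands at 8.5 kcal/mol above the minimum at the reactant end of the path; C1-O4 is 2.65 Å long (bond order 0.03), C2-O7 is 2.18 Å long (0.09), C1-O7 is 1.43 Å long (0.90).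

The next matter is the top of the profile. The computed path shows a barrier of 41.6 kcal/mol in electronic energy above the minimum at the reactant end of the path at B3LYP-D3(BJ)/def2-SVP in the gas phase. A single-point treatment on the same geometries yields a barrier of 39.6 kcal/mol in electronic energy above the minimum at the reactant end of the path at ωB97M-V/def2-TZVP//B3LYP-D3(BJ)/def2-SVP in the gas phase. As for its location, the transition state lies at 45% of the stretch of the path in which the bonds change.

C1 is the atom that gives up one oxygen and takes on another, and the sequence of these two events is the central mechanistic question of the case. On this the computed bond orders are clear: along the path C1-O7 changes before C1-O4. Nothing is claimed here about the remaining pairs of bonds.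

What remains is the product end of the stretch, where the ring bond from O4 and the new position of the methoxy oxygen are the features to inspect. There, 100% into the stretch of the path in which the bonds change, the electronic energy at B3LYP-D3(BJ)/def2-SVP in the gas phase stands at 3.7 kcal/mol below the minimum at the reactant end of the path; C1-O4 is 1.64 Å long (bond order 0.81), C2-O7 is 1.39 Å long (0.97), C1-O7 is 2.31 Å long (0.03).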